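Question: which bonds are new and which are lost when the two molecules of `[N-:6]=[N+:4]=[O:2].CN(C)C(=O)[C:8]#[CH:9]>>CN(C)C(=O)[c:8]1[o:2][n:4][n:6][cH:9]1` join, and what stands at the reacting atoms?

The ring of atoms in which the bonds change is the five-membered ring of the product, with O2, N4, N6, C9 and C8 in that order round it. The step drawn here, read from left to right, is a 1,3-dipolar cycloaddition of nitrous oxide to an alkyne.

Nitrous oxide is `[N-:6]=[N+:4]=[O:2]`, an open chain of three atoms: O2 at one end, N4 in the middle with a formal positive charge, and N6 at the other end with a formal negative charge. The alkyne is `CN(C)C(=O)[C:8]#[CH:9]`, with a triple bond between C8 and C9. C8 carries the dimethylamide group through its carbonyl carbon, and C9 carries a hydrogen atom. The product is the single molecule `CN(C)C(=O)[c:8]1[o:2][n:4][n:6][cH:9]1`, a ring of one oxygen, two nitrogens and two carbons, drawn with no formal charges.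

Two bonds form. The new bond O2-C8 joins the oxygen end of the chain to the carbon bearing the dimethylamide group, and the new bond N6-C9 joins the nitrogen end to the carbon bearing hydrogen. No pair of atoms bonded on the reactant side is parted on the product side. O2-N4 drops to a single bond, and C8-C9, triple in the alkyne, is a double bond in the ring.

Both reaction energies are differences between the separate, relaxed molecules of the two sides, product side less reactant side; a single level serves throughout, B3LYP-D3(BJ)/def2-SVP in the gas phase, for geometries and harmonic frequencies too; throughout this class two molecules become one.

In electronic energy the reaction energy is -44.4 kcal/mol, with zero-point energy -40.9 kcal/mol: this step's correction comes to +3.5 kcal/mol.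

Zero-point energy is what vibrations hold even at absolute zero, and the correction is its change from the reactant side to the product side; where two molecules join, part of their translation and rotation turns into new vibrations, which add to the product side's zero-point energy.

For the 30,156 computed steps of whatever class in which two molecules become one, the largest with 28 non-hydrogen atoms, the middle one of the corrections is +4.5 kcal/mol; four in five stay between +3.4 kcal/mol and +5.6 kcal/mol; so the rule by the count of molecules reads, for a step of no known class: its electronic reaction energy plus 4.5 kcal/mol, with 1.1 kcal/mol as the margin. That count is mostly of cycloadditions, though, and a whole class of any kind can lie outside its margin.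

Narrowed to this class (119 counted steps) the median correction is +3.6 kcal/mol and four in five fall between +3.3 kcal/mol and +3.8 kcal/mol; the step told here stands inside that range.

The class's own rule puts the reaction energy with zero-point energy of a further step of the class at its electronic reaction energy plus 3.6 kcal/mol, margin 0.3 kcal/mol, and at least four in five of the counted corrections lie that near the median; the two margins come from how far the corrections scatter; the error of the level itself is in neither.

Here the rule by the count of molecules yields -39.9 kcal/mol and the calculation -40.9 kcal/mol: a gap of 1.0 kcal/mol, inside that rule's margin of 1.1 kcal/mol.

By the class's rule the estimate is -44.4 kcal/mol plus 3.6 kcal/mol, or -40.8 kcal/mol: a gap of 0.1 kcal/mol to the computed -40.9 kcal/mol, inside that rule's margin of 0.3 kcal/mol; on this step the class's rule is the closer of the two.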